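Let us start with what stands on the board. The reactant `O=[C:1]1[O:3][CH2:8][C@@H:4]1c1ncco1` is a four-membered lactone ring made of C1, O3, C8 and C4. C1 is the carbonyl carbon, O3 the ring oxygen, C8 a plain methylene with nothing but hydrogens on it, and C4 carries the oxazolyl ring. For the ring to fall apart into `O=[C:1]=[O:3]` and `[CH2:8]=[CH:4]c1ncco1`, C4-C1 breaks and C8-O3 breaks. C4-C8 rises to a double bond, and O3-C1 rises to a double bond. The oxazolyl group remains on C4 and ends up next to the new alkene.

What would we say with nothing but these drawings? The forecaster reasoned that positive charge should build on C8 on the way up. It reasoned that a methylene without alkyl groups would support such charge poorly, so the barrier should stay fairly high. The forecaster thought that the oxazolyl ring on C4 could conjugate with the forming alkene and would pull the barrier down a little. For the reaction energy, the forecaster argued that opening the small ring, making free carbon dioxide and gaining a conjugated alkene should outweigh the two lost single bonds, so heat would be released.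

Now we need a convention for our energies: what follows is electronic energy at ωB97M-V/def2-TZVP on geometries from B3LYP-D3(BJ)/def2-SVP in the gas phase wherever nothing else is named, with each barrier counted from the reactant at its lowest located minimum. For the saddle point of this ring opening, the calculation finds a barrier of 40.8 kcal/mol in electronic energy above the reactant at its lowest located minimum at ωB97M-V/def2-TZVP//B3LYP-D3(BJ)/def2-SVP in the gas phase. On that height, the blind forecast of 40.0 kcal/mol for the barrier in electronic energy above the reactant at its lowest located minimum at ωB97M-V/def2-TZVP//B3LYP-D3(BJ)/def2-SVP in the gas phase lies 0.8 kcal/mol under the calculated value and counts as a hit. The blind forecast of -20.0 kcal/mol for the reaction energy in electronic energy between the separate, relaxed molecules of the two sides at ωB97M-V/def2-TZVP//B3LYP-D3(BJ)/def2-SVP in the gas phase lies 6.0 kcal/mol under the calculated value.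

That was one way of quoting the barrier, and we can walk on from there. Zero-point energy is the vibrational energy that a molecule keeps even in its lowest vibrational state. Adding it, going from electronic energy to electronic energy with zero-point energy at B3LYP-D3(BJ)/def2-SVP in the gas phase lowers the barrier, counted from the reactant at its lowest located minimum, by 2.8 kcal/mol. With the thermal terms put in as well, going from electronic energy to enthalpy at B3LYP-D3(BJ)/def2-SVP in the gas phase lowers the barrier, counted from the reactant at its lowest located minimum, by 2.4 kcal/mol. The next kind on our list is the free energy, where going from electronic energy to free energy (harmonic, 1 atm) at B3LYP-D3(BJ)/def2-SVP in the gas phase lowers the barrier, counted from the reactant at its lowest located minimum, by 3.0 kcal/mol. Treating the low modes after Grimme, we get a barrier of 37.8 kcal/mol in free energy (low modes after Grimme, 1 atm) above the reactant at its lowest located minimum at ωB97M-V/def2-TZVP//B3LYP-D3(BJ)/def2-SVP in the gas phase. Changing the standard state of the harmonic value leaves us with a barrier of 37.8 kcal/mol in free energy (harmonic, 1 M) above the reactant at its lowest located minimum at ωB97M-V/def2-TZVP//B3LYP-D3(BJ)/def2-SVP in the gas phase.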